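Begin with the bonds that form and break, and watch them on the drawing: `[Rh+2:5]<-1<-2<-3<-4([O:1]C(=[O:2])C)(<-[n:3]5n(c(=O)c6c(scc6)c5-c5[cH:6]ccs5)CC)<-[c]5(C)[c-]4([c]3([c]1([c]25C)C)C)C>>[Rh+2:5]<-1<-2<-3<-4<-5(<-[O:1]=C([OH:2])C)([c:6]6ccsc6-c6[n:3]1n(c(c1c6scc1)=O)CC)<-[c]1(C)[c-]5([c]4([c]3([c]12C)C)C)C` As drawn, Rh5-C6 and H6-O2 form, and C6-H6 breaks. The drawing shows a metalation of an aromatic carbon by rhodium, with the proton passed to a bound carboxylate. An arrow shows a ligand atom that lends electrons to the metal, and arrows from neighbouring carbons stand together for one side-on hold. Both geometries and energies were taken from OrbMol v2 (a neural network potential).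

What sits on the metal? In the starting complex Rh5 holds pentamethylcyclopentadienyl and acetate. The acetate reaches Rh5 through O1, and O2 stays free to take H6. The organic ligand reaches Rh5 through N3, which lies in a six-membered ring with another nitrogen, an ethyl group on that nitrogen and a fused thiophene. The ring carbon beside N3 carries a further thiophene, and C6 is its carbon next to that link, carrying H6. Follow H6 to the end of the drawing: C6 sits on Rh5, a five-membered ring closes through N3, and acetic acid stays on the metal through O1.

What does the drawing leave open? Does C6 sit apart from the metal at the start? At the start C6 touches Rh5, although the drawing gives no bond. What balances the charge? The complex carries one positive charge overall, with no counterion. Where does the step begin? Opening the carboxylate chelate comes before this step and is not in the barrier.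

Now let the geometry tell the shape. Take the new metal bond first. Rh5-C6 passes from 2.60 Å through 2.22 Å in the transition structure to 2.03 Å. Then follow the hydrogen. In the reactant form C6-H6 is 1.08 Å, at the saddle point 1.33 Å, and H6-O2 runs from 1.30 Å at the saddle to 0.98 Å in the product form. Now look around the metal. At the transition state Rh5-O1 measures 2.10 Å; it is 2.05 Å in the reactant form and 2.18 Å in the product form. At the saddle point the angle C6-H6-O2 comes to 170°, and the angle O1-Rh5-C6 measures 98° at the transition state. At the saddle point the angle N3-Rh5-C6 is 77°, in the product form 78°.

Turn to the energies. OrbMol v2 imitates ωB97M-V/def2-TZVPD, and a small network taught at that level on similar steps corrected the electronic energies. What do they leave out? The electronic energies contain no zero-point energy, and a hydrogen moves in this step. The measure is gas-phase electronic energy, from the starting minimum. From there you climb a barrier of 7.6 kcal/mol. The barrier rests on a single starting conformer. The second minimum sits 5.9 kcal/mol below the first. You also read 13.5 kcal/mol for the reverse step.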